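`CC[C@:5](CC(=O)C(F)(F)F)([CH2:9]C)[Se@:3](C)=[O:4]`

C5 carries four groups: the selenium atom Se3, an ethyl group, a methylene leading to a trifluoromethyl ketone, and C9, the methylene carbon of a second ethyl group. Se3 bears a methyl group and the doubly bonded oxygen O4. H9 is one of the hydrogens on C9. The reaction as drawn is `CC[C@:5](CC(=O)C(F)(F)F)([CH2:9]C)[Se@:3](C)=[O:4]>>CC/[C:5](CC(=O)C(F)(F)F)=[CH:9]/C.C[Se:3][OH:4]`. As drawn, from left to right, this step is a selenoxide syn elimination. The chain O4, Se3, C5, C9, H9 runs along bonds already present in the reactant, so the new H9-O4 bond links its two ends. H9-C9 and C5-Se3 break, C9-C5 rises to a double bond, and Se3-O4 drops to a single bond. C5 and C9 end as the two alkene carbons of `C/[CH:9]=[C:5](/CC)CC(=O)C(F)(F)F`, and Se3 ends in `C[Se:3][OH:4]`, where O4 carries the former H9. The ketone and its trifluoromethyl group are drawn alike on both sides.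

The saddle point and the minima on both sides were optimised at B3LYP-D3(BJ)/def2-SVP in gas phase. At this saddle point the reacting atoms form a ring of five atoms. Two further levels, B3LYP/6-31G(d) and PBE0-D3(BJ)/def2-SVP, are single points on those geometries. How far does the barrier of this step differ from level to level, and how high is it at each one? What follows is electronic energy at B3LYP-D3(BJ)/def2-SVP in the gas phase, with each barrier counted from the reactant at its lowest located minimum, wherever nothing else is named.

The shifts come first. Set against B3LYP-D3(BJ)/def2-SVP, B3LYP/6-31G(d)//B3LYP-D3(BJ)/def2-SVP moves the barrier, counted from the reactant at its lowest located minimum, by 0.9 kcal/mol: the two values count as about the same; both barriers are in electronic energy in the gas phase. Next in the sequence of levels, set against B3LYP-D3(BJ)/def2-SVP, PBE0-D3(BJ)/def2-SVP//B3LYP-D3(BJ)/def2-SVP raises the barrier, counted from the reactant at its lowest located minimum, by 1.7 kcal/mol; both barriers are in electronic energy in the gas phase. How high, then, is the saddle point with its ring of five atoms? Keeping the structures of the saddle point and of the minima on both sides as B3LYP-D3(BJ)/def2-SVP gave them, the barrier in electronic energy above the reactant at its lowest located minimum in the gas phase is 15.9 kcal/mol at B3LYP-D3(BJ)/def2-SVP, 16.8 kcal/mol at B3LYP/6-31G(d) and 17.6 kcal/mol at PBE0-D3(BJ)/def2-SVP.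

What separates the two sides of the step? The calculation arrives at a reaction energy of 0.8 kcal/mol at B3LYP-D3(BJ)/def2-SVP in the gas phase, in electronic energy, between the separate, relaxed molecules of the two sides. The first single-point level yields a reaction energy of -8.4 kcal/mol at B3LYP/6-31G(d)//B3LYP-D3(BJ)/def2-SVP in the gas phase, in electronic energy, between the separate, relaxed molecules of the two sides. The second single-point level yields a reaction energy of 4.0 kcal/mol at PBE0-D3(BJ)/def2-SVP//B3LYP-D3(BJ)/def2-SVP in the gas phase, in electronic energy, between the separate, relaxed molecules of the two sides.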